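The bonds to be made and broken can be read off the labelled reaction `O=[C:9]=[C:4](c1ccco1)/[CH:2]=[CH:5]\[CH:8]=[CH2:1]>>O=[C:9]1[CH2:1][CH:8]=[CH:5][CH:2]=[C:4]1c1ccco1`. One bond has to be made, C9-C1, and it closes a six-membered ring; no bond breaks outright. The remaining changes run along the chain as drawn: C9-C4 drops to a single bond, C4-C2 rises to a double bond, C2-C5 drops to a single bond, C5-C8 rises to a double bond, and C8-C1 drops to a single bond. The furan ring stays on C4 and the oxygen stays on C9 in both structures. As drawn, from left to right, this step is a six-electron ring closure of a dienylketene to a cyclohexa-2,4-dienone.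

Two questions are open in this case. How high is the saddle point between these two structures, and how far does that figure differ from one level of theory to another? A third question concerns the energy of the whole step: how far does it differ across the same levels?

The saddle point and the minima on both sides were optimised at B3LYP-D3(BJ)/def2-SVP, and every other level named below is a single point on those geometries. Unless something else is named, an energy here is an electronic energy at B3LYP-D3(BJ)/def2-SVP in the gas phase, and a barrier is counted from the reactant at its lowest located minimum.

The shifts come ahead of the barriers themselves. The comparison opens with a change of basis set alone: going from B3LYP-D3(BJ)/def2-SVP to B3LYP-D3(BJ)/def2-TZVP//B3LYP-D3(BJ)/def2-SVP, in electronic energy in the gas phase, raises the barrier, counted from the reactant at its lowest located minimum, by 1.2 kcal/mol. A change of both functional and basis set comes next: going from B3LYP-D3(BJ)/def2-SVP to M06-2X/def2-TZVP//B3LYP-D3(BJ)/def2-SVP, in electronic energy in the gas phase, raises the barrier, counted from the reactant at its lowest located minimum, by 3.3 kcal/mol. Then the basis set stays and the functional changes: going from B3LYP-D3(BJ)/def2-SVP to PBE0-D3(BJ)/def2-SVP//B3LYP-D3(BJ)/def2-SVP, in electronic energy in the gas phase, moves the barrier, counted from the reactant at its lowest located minimum, by 0.9 kcal/mol, which counts as about the same. Two levels remain, sharing a functional and differing in basis set. For the first of them, going from B3LYP-D3(BJ)/def2-SVP to ωB97X-D/6-311+G(d,p)//B3LYP-D3(BJ)/def2-SVP, in electronic energy in the gas phase, raises the barrier, counted from the reactant at its lowest located minimum, by 3.2 kcal/mol. For the second, going from B3LYP-D3(BJ)/def2-SVP to ωB97X-D/def2-TZVP//B3LYP-D3(BJ)/def2-SVP, in electronic energy in the gas phase, raises the barrier, counted from the reactant at its lowest located minimum, by 3.5 kcal/mol.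

For the step from `C=C/C=C\C(=C=O)c1ccco1` to `O=C1CC=CC=C1c1ccco1`, the barrier in electronic energy above the reactant at its lowest located minimum in the gas phase, always with the saddle point and the minima on both sides as optimised at B3LYP-D3(BJ)/def2-SVP, comes to 9.7 kcal/mol at B3LYP-D3(BJ)/def2-SVP, 10.9 kcal/mol at B3LYP-D3(BJ)/def2-TZVP, 13.1 kcal/mol at M06-2X/def2-TZVP, 8.9 kcal/mol at PBE0-D3(BJ)/def2-SVP, 12.9 kcal/mol at ωB97X-D/6-311+G(d,p) and 13.3 kcal/mol at ωB97X-D/def2-TZVP.

Now the energy of the step as a whole, with the levels in the same order. Between `C=C/C=C\C(=C=O)c1ccco1` and `O=C1CC=CC=C1c1ccco1`, the calculation gives a -33.0 kcal/mol reaction energy in electronic energy between the separate, relaxed molecules of the two sides at B3LYP-D3(BJ)/def2-SVP in the gas phase, and beside it stands a -28.9 kcal/mol reaction energy in electronic energy between the separate, relaxed molecules of the two sides at B3LYP-D3(BJ)/def2-TZVP//B3LYP-D3(BJ)/def2-SVP in the gas phase. Next come a -30.0 kcal/mol reaction energy in electronic energy between the separate, relaxed molecules of the two sides at M06-2X/def2-TZVP//B3LYP-D3(BJ)/def2-SVP in the gas phase and a -37.2 kcal/mol reaction energy in electronic energy between the separate, relaxed molecules of the two sides at PBE0-D3(BJ)/def2-SVP//B3LYP-D3(BJ)/def2-SVP in the gas phase. The two levels that share a functional give a -32.1 kcal/mol reaction energy in electronic energy between the separate, relaxed molecules of the two sides at ωB97X-D/6-311+G(d,p)//B3LYP-D3(BJ)/def2-SVP in the gas phase and a -30.9 kcal/mol reaction energy in electronic energy between the separate, relaxed molecules of the two sides at ωB97X-D/def2-TZVP//B3LYP-D3(BJ)/def2-SVP in the gas phase.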